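Question: how high is the barrier of the fragmentation `C[C:1](C)([NH2:4])[CH2:5]C[N:9]=[O:3]>>C[C:1](C)=[NH:4].C1[N:9]([OH:3])[CH2:5]1`, and how does that number move when the level of theory is changed on the same optimised structures?

At the saddle point the reacting atoms form a ring of six: C1, C5, N9, O3, H4 and N4. Every bond that changes lies on this ring. In the reactant `C[C:1](C)([NH2:4])[CH2:5]C[N:9]=[O:3]`, C1 carries two methyl groups, the amino nitrogen N4 and the methylene carbon C5. A further methylene group links C5 to the nitroso nitrogen N9, which is doubly bonded to O3. H4 sits on N4.

Going round the ring, the drawn structures show four bonds made or lost. The bond C1-C5 breaks, and this cuts the chain into two molecules. The bond C5-N9 forms, so C5, its neighbouring methylene carbon and N9 close a ring of three atoms in the product `C1[N:9]([OH:3])[CH2:5]1`. The bond N4-H4 breaks and the bond O3-H4 forms, which moves the hydrogen from the amino nitrogen to the nitroso oxygen. Two bonds on the ring adjust in the same step. C1-N4 rises to a double bond, which gives the imine `C[C:1](C)=[NH:4]`. N9-O3 drops to a single bond, which leaves a hydroxyl group on the ring nitrogen.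

How much energy does it take to reach the point where all this happens in a single step? Here a convention is needed: the level is B3LYP-D3(BJ)/def2-SVP in the gas phase and the energies are given in electronic energy, unless something else is named; a barrier is counted from the minimum at the reactant end of the path. For the climb the calculation gives a barrier of 51.5 kcal/mol in electronic energy above the minimum at the reactant end of the path at B3LYP-D3(BJ)/def2-SVP in the gas phase. Between the two ends it gives a reaction energy of 13.6 kcal/mol in electronic energy between the minima at the two ends of the path at B3LYP-D3(BJ)/def2-SVP in the gas phase.

What does the dispersion term contribute to the climb? According to the calculation, at B3LYP-D3(BJ)/def2-SVP, in electronic energy, the D3(BJ) dispersion term moves the barrier, counted from the minimum at the reactant end of the path, by 0.0 kcal/mol, which counts as about the same. With that term left out, the two ends are separated by a reaction energy of 9.4 kcal/mol in electronic energy between the minima at the two ends of the path at B3LYP/def2-SVP//B3LYP-D3(BJ)/def2-SVP in the gas phase.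

What does the next functional, with its own basis set, give? In the calculation, going from B3LYP-D3(BJ)/def2-SVP to M06-2X/def2-TZVP//B3LYP-D3(BJ)/def2-SVP, in electronic energy in the gas phase, raises the barrier, counted from the minimum at the reactant end of the path, by 7.0 kcal/mol. Its value between the ends is a reaction energy of 11.0 kcal/mol in electronic energy between the minima at the two ends of the path at M06-2X/def2-TZVP//B3LYP-D3(BJ)/def2-SVP in the gas phase.

And the remaining functional? In the calculation, going from B3LYP-D3(BJ)/def2-SVP to ωB97M-V/def2-TZVP//B3LYP-D3(BJ)/def2-SVP, in electronic energy in the gas phase, raises the barrier, counted from the minimum at the reactant end of the path, by 8.6 kcal/mol. Between the ends it gives a reaction energy of 14.2 kcal/mol in electronic energy between the minima at the two ends of the path at ωB97M-V/def2-TZVP//B3LYP-D3(BJ)/def2-SVP in the gas phase.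

The answer to the question, side by side, as the calculation has it: on the geometries optimised at B3LYP-D3(BJ)/def2-SVP, the saddle point's and those of the minima on both sides, the barrier in electronic energy above the minimum at the reactant end of the path in the gas phase comes to 51.4 kcal/mol at B3LYP/def2-SVP, 58.5 kcal/mol at M06-2X/def2-TZVP, 60.1 kcal/mol at ωB97M-V/def2-TZVP and 51.5 kcal/mol at B3LYP-D3(BJ)/def2-SVP.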